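Bonds to make and break, by atom label, in `C[CH:5]([OH:7])[CH2:6]C[CH:3]=[O:2]>>C1[CH:3]([OH:2])[CH2:6]1.C[CH:5]=[O:7]`: C3-C6 and O2-H7 form, C6-C5 and O7-H7 break. The bonds that change in this step: a carbon-carbon bond forms, a hydrogen-oxygen bond forms, a carbon-carbon bond breaks, a hydrogen-oxygen bond breaks, a carbon-oxygen single bond becomes a double bond and a carbon-oxygen double bond becomes a single bond; the members of its class, steps that start from one molecule, drawn from two public data sets and recomputed here, share this pattern. The class takes in which changing bonds share an atom and leaves out all else in a structure; in size the members go up to 10 non-hydrogen atoms. The reactant `C[CH:5]([OH:7])[CH2:6]C[CH:3]=[O:2]` is one open chain of five carbons, with an aldehyde at one end and a secondary alcohol one carbon in from the other. C3 is the aldehyde carbon: it carries O2 through a double bond, one hydrogen, and an unlabelled methylene that links it to C6. C6 is a methylene between that unlabelled carbon and C5. C5 is the alcohol carbon and bears a methyl group, one hydrogen and the hydroxyl oxygen O7, with H7 on O7. C5-O7 rises to a double bond. C3-O2 drops to a single bond. At the saddle point the reacting atoms C3, O2, H7, O7, C5 and C6 form a ring of six atoms. One molecule becomes two: cyclopropanol `[OH:2][CH:3]1C[CH2:6]1`, whose new three-membered ring holds C3, C6 and the unlabelled methylene, with the hydroxyl O2-H7 on C3, and acetaldehyde `C[CH:5]=[O:7]`, with C5 as its carbonyl carbon. Barriers from the minimum at the reactant end of the path, in electronic energy, in the gas phase, on geometries optimised at B3LYP-D3(BJ)/def2-SVP. The barrier of this step: 61.2 kcal/mol at M06-2X/def2-TZVP; 63.7 kcal/mol at ωB97M-V/def2-TZVP; the move, +2.5 kcal/mol. The 178 steps of its class computed alike show +0.4 kcal/mol in the median for that change, eight of ten between -0.5 kcal/mol and +2.2 kcal/mol: this step lies over the upper end of that span. A small median move, +0.4 kcal/mol: what counts on a next step of this class computed alike is the allowance, 1.8 kcal/mol around the barrier at M06-2X/def2-TZVP with the median added: it held in eight of ten or more of these steps. With nothing added this step's barriers at M06-2X/def2-TZVP and at ωB97M-V/def2-TZVP lie 2.5 kcal/mol apart; adding the median gives 61.6 kcal/mol and leaves 2.1 kcal/mol: outside the allowance. This step belongs to the 178 steps counted.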